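`N#C[C@H:6]1[CH:4]=[CH:2][CH:9]=[CH:8]1>>N#C[C:6]1=[CH:4][CH:2]=[CH:9][CH2:8]1`

`FC(F)(F)[C@@H:6]1[CH:4]=[CH:2][CH:9]=[CH:8]1>>FC(F)(F)[C:6]1=[CH:4][CH:2]=[CH:9][CH2:8]1`

Each of the two reactions drawn here, read from left to right, is a [1,5]-sigmatropic hydrogen shift.

The cyano member and the trifluoromethyl member differ in one group, the substituent on C6: a cyano group in the one, a trifluoromethyl group in the other. Each reactant is a cyclopentadiene, a ring of five carbon atoms. C6 carries the group and the hydrogen H6, is joined to C4 and C8, and the double bonds are drawn at C4-C2 and C9-C8. In both members H6-C8 forms and H6-C6 breaks, and H6 ends on C8, the ring neighbour of C6. C6-C4 rises to a double bond, C2-C9 rises to a double bond, C4-C2 drops to a single bond and C9-C8 drops to a single bond. The varied group stands on C6, an atom at which a bond breaks; none of the bonds within the group forms or breaks. Each product is again a cyclopentadiene, with C8 now a methylene carbon and the group still on C6.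

No structure is optimised anew for the other kind of energy: geometries and harmonic frequencies are those of B3LYP-D3(BJ)/def2-SVP; the two barriers have the same kind of zero: the reactant at its lowest located minimum; two barriers that lie 1.0 kcal/mol or less apart count as too close to call; the level and the medium stay the same throughout: B3LYP-D3(BJ)/def2-SVP, in the gas phase; the zero-point-corrected energy is the electronic energy plus the zero-point energy of the harmonic vibrations.

In electronic energy the barrier is 22.7 kcal/mol for the cyano member and 27.1 kcal/mol for the trifluoromethyl member; between the two lies a gap of 4.4 kcal/mol, the cyano member being the lower.

The barriers in the zero-point-corrected energy are 20.5 kcal/mol for the cyano member and 24.7 kcal/mol for the trifluoromethyl member; the gap is 4.2 kcal/mol, and the lower barrier is the cyano member's.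

The cyano member's barrier moves by -2.2 kcal/mol from electronic energy to the zero-point-corrected energy, the trifluoromethyl member's by -2.4 kcal/mol; the trifluoromethyl member's barrier less the cyano member's makes a gap of +4.4 kcal/mol before the change and of +4.2 kcal/mol after, a move of 0.2 kcal/mol.

Among 146 counted pairs that 105 reactions of the class form, a barrier's move has a median size of 3.0 kcal/mol, a gap's move one of 0.1 kcal/mol, and eight of ten gaps move by no more than 0.2 kcal/mol; among the 58 pairs with a called gap in electronic energy the order is the same in the zero-point-corrected energy for 56, the other way round for none and too close to call for 2; this pair is one of those counted.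

Where a further pair of the class comes in, the gap in electronic energy stands for the gap in the zero-point-corrected energy, give or take 0.2 kcal/mol in eight cases of ten; a single barrier is another matter: its median move, 3.0 kcal/mol, is at least twice the gap's, 0.1 kcal/mol; what is counted is what the change of the kind of energy does to a pair's gap, not the error of the harmonic treatment.

For this pair the gap's move is 0.2 kcal/mol: within the 0.2 kcal/mol that covers eight cases of ten; the order of the two holds, with the cyano member the lower in electronic energy as in the zero-point-corrected energy.

How often such an estimate holds was counted on some computed cases of the class; for further cases it may hold less often.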